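`N#CC[N:4]=[N+:6]=[N-:5].N#C[C:7](C#N)=[CH2:9]`

Five atoms make up the ring in which the bonds change, N4, N6, N5, C7 and C9, as the labels mark them in the reaction `N#CC[N:4]=[N+:6]=[N-:5].N#C[C:7](C#N)=[CH2:9]>>N#CC[N:4]1[N:6]=[N:5][C:7](C#N)(C#N)[CH2:9]1`. One molecule is an azide, a chain of three nitrogen atoms. N4 carries a cyanomethyl group, a methylene carbon with one cyano group on it; N6, in the middle of the chain, has a formal positive charge, and the terminal N5 a formal negative charge. The other molecule is 1,1-dicyanoethene: its carbon-carbon double bond joins C7, which bears both cyano groups, to C9, a methylene end with two hydrogens. Two bonds form in one step, and none is drawn as breaking. N4-C9 forms between the nitrogen that carries the cyanomethyl group and the methylene end, and N5-C7 forms between the terminal nitrogen and the carbon with the two cyano groups. N4-N6 drops to a single bond, and C9-C7 drops to a single bond. What is new in the product is the ring itself, uncharged as drawn: N4 now bears three single bonds, C7 has four single bonds, C9 is a methylene carbon between N4 and C7, and the ring's one double bond joins N6 and N5.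

Of this reaction's class 35 reactions are computed by us and summarised on a card (the numbers of one class's reactions, counted together); each is, as drawn, a 1,3-dipolar cycloaddition of an azide to an alkene; all of them pair an azide with 1,1-dicyanoethene or a 1,1-disubstituted alkene; for each the path counted is the one that bonds the substituted carbon of the alkene to the terminal nitrogen of the azide. A barrier counts from the separated molecules; all energies are electronic, at ωB97M-V/def2-TZVP//B3LYP-D3(BJ)/def2-SVP in the gas phase. From 15.1 kcal/mol to 22.0 kcal/mol run the middle eight tenths of the card's barriers; the median of all is 17.1 kcal/mol. Tried on its own members, each left out in turn, the median of the others misses the calculated barrier by 2.6 kcal/mol on the mean; 51% of these estimates lie within two kcal/mol. The other members' median gives this reaction 17.1 kcal/mol. The calculation on this reaction itself puts the barrier at 16.1 kcal/mol. Against the card's middle eight tenths this barrier lies inside the span. Estimate and calculation lie 1.0 kcal/mol apart, the estimate too high; on the mean the card errs by 2.6 kcal/mol, so this miss is the smaller. At the saddle point, N4-C9 spans 1.92 Å to 2.16 Å over the card's middle eight tenths, is estimated at 2.04 Å and calculated at 1.95 Å; N5-C7 spans 2.17 Å to 2.38 Å over the card's middle eight tenths, is estimated at 2.25 Å and calculated at 2.40 Å. Of the two forming bonds, estimate and calculation have the same one as the longer: N5-C7.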